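`N#Cc1ccc([C@H:3]([CH3:9])[O:8][CH:6]=[O:7])cc1>>N#Cc1ccc([CH:3]=[CH2:9])cc1.[O:8]=[CH:6][OH:7]`

`Fc1ccccc1[C@@H:3]([CH3:9])[O:8][CH:6]=[O:7]>>Fc1ccccc1[CH:3]=[CH2:9].[O:8]=[CH:6][OH:7]`

The two reactions drawn here belong to one class: read from left to right, each is an ester pyrolysis (syn elimination of an acid from a carboxylic or carbonic ester).

The single change between the two sits on C3: the 4-cyanophenyl member carries a 4-cyanophenyl group there, the 2-fluorophenyl member a 2-fluorophenyl group. Each reactant is a formate ester of a secondary benzylic alcohol. C3 bears the aryl group, a hydrogen, the methyl carbon C9 and the ester oxygen O8; O8 is joined to the formyl carbon C6, which carries the carbonyl oxygen O7. The bond changes are the same in both members. H9-O7 forms and H9-C9 breaks, so H9 passes from the methyl carbon C9 to the carbonyl oxygen O7. C3-O8 breaks as well. C9-C3 rises to a double bond, O8-C6 rises to a double bond, and C6-O7 drops to a single bond. H9, O7, C6, O8, C3 and C9 make up a ring of six atoms at the transition state. The changed group stands directly on C3, an atom that loses a bond. Within that group, the cyano group sits para to the ring carbon bound to C3, and the fluorine sits ortho, on the ring atom next to that carbon. The products are formic acid, shared by both members, and an alkene with its double bond between C3 and C9, still carrying the aryl group.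

Every barrier below is an electronic energy at B3LYP-D3(BJ)/def2-SVP; no structure is optimised anew in the solvent model: the geometries are the gas-phase ones; either member's barrier starts from the reactant at its lowest located minimum; no lower barrier is named where the two lie within 1.0 kcal/mol.

In the gas phase the calculation gives 44.3 kcal/mol for the 4-cyanophenyl member and 43.5 kcal/mol for the 2-fluorophenyl member, a gap of 0.8 kcal/mol: too close to call.

The 4-cyanophenyl member comes to a barrier of 43.7 kcal/mol in a conductor-like polarizable continuum model of toluene, the 2-fluorophenyl member to one of 42.0 kcal/mol; between the two lies a gap of 1.7 kcal/mol, the 2-fluorophenyl member being the lower.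

Set against the gas phase, the conductor-like model of toluene moves the 4-cyanophenyl member's barrier by -0.6 kcal/mol and the 2-fluorophenyl member's by -1.5 kcal/mol; the gap, the 2-fluorophenyl member's barrier less the 4-cyanophenyl member's, goes from -0.8 kcal/mol to -1.7 kcal/mol: a move of 0.9 kcal/mol.

For the 157 pairs counted in this class, which 169 reactions make up, by size, the median move is 0.4 kcal/mol for a barrier and 0.4 kcal/mol for a gap, and eight gaps of ten move by 0.8 kcal/mol or less; 105 of the pairs have a gap that is called in the gas phase: in the conductor-like model of toluene the order is kept in 100 of these, turned round in none and too close to call in 5; the count takes in this pair too.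

If a further pair of this class is in question, the gap in the conductor-like model of toluene is usually found within 0.8 kcal/mol of the gap in the gas phase; a barrier by itself moves by 0.4 kcal/mol in the median, no further than a gap (0.4 kcal/mol); these numbers are on the change of medium alone, not on how true the continuum model is.

This pair's own move of the gap, 0.9 kcal/mol, lies beyond the 0.8 kcal/mol that covers eight cases of ten; in the gas phase the two are too close to call; in the conductor-like model of toluene the 2-fluorophenyl member has the lower barrier.

How often such an estimate holds was counted on some computed cases of the class; for further cases it may hold less often.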